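Both reactions start from the same four-membered ring, built from three carbons and one nitrogen, and both open that ring in the same way. The acetoxy member is drawn as `CC(=O)O[C@:5]1(C)[CH2:6][CH:2]=[N:8]1>>CC(=O)O/[C:5](C)=[N:8]/[CH:2]=[CH2:6]`, and the cyano member as `C[C@@:5]1(C#N)[CH2:6][CH:2]=[N:8]1>>C/[C:5](C#N)=[N:8]\[CH:2]=[CH2:6]`. In each, C6-C5 breaks, C6-C2 rises to a double bond, N8-C5 rises to a double bond and C2-N8 drops to a single bond. Each product is an open chain with an alkene end on N8. C5 keeps its methyl group throughout.

The one change is the second group on C5: an acetoxy group in `CC(=O)O[C@:5]1(C)[CH2:6][CH:2]=[N:8]1`, a cyano group in `C[C@@:5]1(C#N)[CH2:6][CH:2]=[N:8]1`. That group sits directly on an atom that loses a ring bond. As a chemist planning with these two rings, I have three questions. What does the swap do to the barrier? How long is C6-C5 at each transition state, and how far has its bond order moved? Where does each ring opening end?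

Unless the sentence names something else, read every energy as electronic energy at ωB97M-V/def2-TZVP on geometries from B3LYP-D3(BJ)/def2-SVP in the gas phase and every barrier as measured from the reactant at its lowest located minimum. In the calculation, going from the acetoxy member to the cyano member raises the barrier in electronic energy above the reactant at its lowest located minimum at ωB97M-V/def2-TZVP//B3LYP-D3(BJ)/def2-SVP in the gas phase by 6.9 kcal/mol, from 33.3 kcal/mol to 40.2 kcal/mol.

Now the transition states. The bond to ask about is C6-C5, the one that breaks on the carbon carrying the changed group. In the optimised structures, C6-C5 at the transition state of the cyano member, 2.17 Å, is longer than that bond at the transition state of the acetoxy member, 2.13 Å. The bond orders are of Wiberg's kind, in the IAO basis, at B3LYP-D3(BJ)/def2-SVP. How far has that bond come in each member? The share of its change in bond order that C6-C5 has made at the transition state of the acetoxy member, 50%, and that at the transition state of the cyano member, 47%, are about the same. As for the place along the path, the transition state is central in both members.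

Then the open chains at the end of each step. The computed energies of reactant and product give this comparison: the reaction energy in electronic energy between the reactant and the product, each at its lowest located minimum at ωB97M-V/def2-TZVP//B3LYP-D3(BJ)/def2-SVP in the gas phase for the acetoxy member, -4.7 kcal/mol, is lower than that for the cyano member, -2.5 kcal/mol.

A closing look at the two barriers comes from the geometry step itself: the barrier in electronic energy above the reactant at its lowest located minimum at B3LYP-D3(BJ)/def2-SVP in the gas phase for the acetoxy member, 28.8 kcal/mol, is lower than that for the cyano member, 34.7 kcal/mol.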